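Which bonds have to be made, and which lost, in `c1ccc([N+:9](=[CH2:6])[O-:2])cc1.Fc1cc(F)cc([C:8]#[CH:3])c1>>Fc1cc(F)cc([C:8]2=[CH:3][CH2:6][N:9](c3ccccc3)[O:2]2)c1`? C6-C3 and O2-C8 are the new bonds, and they close a five-membered ring of C8, C3, C6, N9 and O2. The drawing marks no bond as broken. C6-N9 drops to a single bond. C3-C8, a triple bond in the drawn alkyne, stands as a double bond in the ring.

As drawn, from left to right, this step is a 1,3-dipolar cycloaddition of a nitrone to an alkyne.

What has to be known before any barrier is quoted? Where its geometries come from. The saddle point, at which the reacting atoms form a ring of five atoms, and the minima on both sides were optimised at B3LYP-D3(BJ)/def2-SVP, and every other level is a single point on those geometries. Two questions stay open. How far does the barrier differ from level to level? How far does the reaction energy differ?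

Unless something else is named, barriers are counted from the separated molecules and given in electronic energy, in the gas phase, at B3LYP-D3(BJ)/def2-SVP.

A sceptic begins with a change of basis set alone, and there going from B3LYP-D3(BJ)/def2-SVP to B3LYP-D3(BJ)/6-31G(d)//B3LYP-D3(BJ)/def2-SVP, in electronic energy in the gas phase, moves the barrier, counted from the separated molecules, by 0.7 kcal/mol: the two values count as about the same. Next comes a different functional on the original basis set: going from B3LYP-D3(BJ)/def2-SVP to ωB97X-D/def2-SVP//B3LYP-D3(BJ)/def2-SVP, in electronic energy in the gas phase, raises the barrier, counted from the separated molecules, by 3.3 kcal/mol. With that functional kept and a new basis set, going from B3LYP-D3(BJ)/def2-SVP to ωB97X-D/def2-TZVP//B3LYP-D3(BJ)/def2-SVP, in electronic energy in the gas phase, raises the barrier, counted from the separated molecules, by 7.1 kcal/mol. One functional remains, with its own basis set: going from B3LYP-D3(BJ)/def2-SVP to M06-2X/6-311+G(d,p)//B3LYP-D3(BJ)/def2-SVP, in electronic energy in the gas phase, raises the barrier, counted from the separated molecules, by 5.3 kcal/mol.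

A shift needs a starting value, and the barriers themselves are still to be named. The calculation starts from a 2.9 kcal/mol barrier above the separated molecules, in electronic energy at B3LYP-D3(BJ)/def2-SVP in the gas phase. In the same order of levels, next stands a 2.2 kcal/mol barrier above the separated molecules, in electronic energy at B3LYP-D3(BJ)/6-31G(d)//B3LYP-D3(BJ)/def2-SVP in the gas phase. After it comes a 6.2 kcal/mol barrier above the separated molecules, in electronic energy at ωB97X-D/def2-SVP//B3LYP-D3(BJ)/def2-SVP in the gas phase. Then comes a 10.0 kcal/mol barrier above the separated molecules, in electronic energy at ωB97X-D/def2-TZVP//B3LYP-D3(BJ)/def2-SVP in the gas phase. The row closes with an 8.2 kcal/mol barrier above the separated molecules, in electronic energy at M06-2X/6-311+G(d,p)//B3LYP-D3(BJ)/def2-SVP in the gas phase.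

What about the other end of the step, the relaxed product against the two relaxed reactants? The computed row opens with a -55.9 kcal/mol reaction energy between the separate, relaxed molecules of the two sides, in electronic energy at B3LYP-D3(BJ)/def2-SVP in the gas phase. Next stands a -56.2 kcal/mol reaction energy between the separate, relaxed molecules of the two sides, in electronic energy at B3LYP-D3(BJ)/6-31G(d)//B3LYP-D3(BJ)/def2-SVP in the gas phase. After it comes a -61.2 kcal/mol reaction energy between the separate, relaxed molecules of the two sides, in electronic energy at ωB97X-D/def2-SVP//B3LYP-D3(BJ)/def2-SVP in the gas phase. Then comes a -53.4 kcal/mol reaction energy between the separate, relaxed molecules of the two sides, in electronic energy at ωB97X-D/def2-TZVP//B3LYP-D3(BJ)/def2-SVP in the gas phase. The row closes with a -53.7 kcal/mol reaction energy between the separate, relaxed molecules of the two sides, in electronic energy at M06-2X/6-311+G(d,p)//B3LYP-D3(BJ)/def2-SVP in the gas phase.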